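`COC(=O)C[C@@H:4](C)[c:6]1[n:3][o:2][c:7](=O)[o:8]1`

What sits at the reacting atoms? C4 is a stereocentre that bears one hydrogen, a methyl group and a methylene group leading on to a methyl ester; its fourth partner is C6.

What is C6 part of? The reactant holds a five-membered ring. In it, C6 is joined to N3 and O8, N3 to O2, O2 to C7, and C7 to O8, and C7 also bears a carbonyl oxygen outside the ring.

The reaction as drawn is `COC(=O)C[C@@H:4](C)[c:6]1[n:3][o:2][c:7](=O)[o:8]1>>COC(=O)C[C@@H:4](C)[N:3]=[C:6]=[O:8].O=[C:7]=[O:2]`.

The step drawn here, read from left to right, is a loss of carbon dioxide from a dioxazolone to an isocyanate (the Lossen type).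

What stands on the product side? There are two molecules. One is `COC(=O)C[C@@H:4](C)[N:3]=[C:6]=[O:8]`, in which C4 bears N3, and the row N3, C6, O8 is joined by double bonds. The other is carbon dioxide, `O=[C:7]=[O:2]`, with C7 between O2 and the former carbonyl oxygen.

Which bonds are new and which are gone? C4-N3 forms. C4-C6, N3-O2 and C7-O8 break. C4 passes from C6 to N3. C6-O8 rises to a double bond, and O2-C7 rises to a double bond.

Electronic energies in the gas phase are used throughout; reaction energies are differences between the separate, relaxed molecules of the two sides; one set of geometries, optimised at B3LYP-D3(BJ)/def2-SVP, serves both levels.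

From B3LYP-D3(BJ)/def2-SVP to B3LYP-D3(BJ)/def2-TZVP this step's reaction energy goes from -40.5 kcal/mol to -44.0 kcal/mol: a shift of -3.5 kcal/mol.

Within the class, over 256 counted steps, the shift has a median of -3.9 kcal/mol, eight of ten from -4.5 kcal/mol to -3.5 kcal/mol; among those counted, this step lies at the upper end of that span.

Given a further step of the class, take 3.9 kcal/mol off its reaction energy at B3LYP-D3(BJ)/def2-SVP to estimate the one at B3LYP-D3(BJ)/def2-TZVP, allowing 0.6 kcal/mol (how far the span above reaches from its median); it is the shift's spread that the margin measures: how near either level comes to the true value is another matter.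

For this step the rule yields -40.5 kcal/mol less 3.9 kcal/mol, that is -44.4 kcal/mol; at B3LYP-D3(BJ)/def2-TZVP the calculation gives -44.0 kcal/mol; 0.4 kcal/mol apart, inside the margin.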